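How high is the barrier to turning this amide about its carbon-nitrogen bond? Here is the drawing: `[NH:6]([c:5]1cccc[cH:1]1)[C:3]([C@H:4](c1ccccc1)Sc1sc2c(n1)cc(Cl)cc2)=[O:7]`. The motion is a rotation about the carbon-nitrogen bond in an N-aryl amide. The moving part is C3-N6, which joins the carbonyl carbon to the nitrogen bearing H6 and the phenyl ring that begins at C5. On the far side of the carbonyl, C4 carries a second phenyl ring and a sulfur that leads to a chlorine-bearing benzothiazole. Coordinates and energies were taken from OrbMol v2, a neural network potential.

A forecaster was given the drawing, the kind of step and a note on the starting form, and no number. The forecaster took the start for the ordinary trans amide, with the aryl ring near the carbonyl oxygen, and the end for the less favourable cis form, with that ring pressed against C4. Turning about C3-N6 broke the overlap between the nitrogen lone pair and the carbonyl, so the forecaster read the barrier as the price of lost resonance. The ring on N6 seemed to cut that price, as the freed lone pair could conjugate with it at the saddle, while the sulfur on C4 partly offset this by making the carbonyl more demanding. The bulk at C4 was judged to matter little at the saddle, whereas a weak hydrogen bond from H6 to the benzothiazole nitrogen or the sulfur was thought to hold the start and add to the climb. The forecaster also pictured C3-N6 stretching as N6 pyramidalised and its partial double-bond character vanished.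

The scale is gas-phase electronic energy, from the starting form. The path climbs through a saddle point 15.1 kcal/mol above the start. The barrier rests on one initial conformer. The guess of 17.0 kcal/mol for the barrier proved 1.9 kcal/mol too high. End minus start comes to 0.1 kcal/mol, and the two count as level. Just one of the two paths over the top was followed.

The side of O7 is held by C5 at the outset and by H6 at the finish. The torsions trace the turn. At the outset the torsion O7-C3-N6-H6 is about 170°, at the top 58°, at the finish about -5°. The torsion angle O7-C3-N6-C5 reads -74° at the top, against about 10° at the outset and about 180° at the finish. At the top C5 and H6 straddle the carbonyl plane and lean toward O7.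

At the outset C3-N6 is 1.36 Å, at the top 1.44 Å, at the finish 1.36 Å. For the axis at the saddle point the forecast stood at 1.43 Å, 0.01 Å too short. The sum of the three bond angles at N6 is 357° at the outset, about 340° at the top and 360° at the finish. The neighbouring bonds come next. At the outset C3-O7 is 1.21 Å, at the top 1.20 Å, at the finish 1.21 Å. At the top C3-C4 is 1.53 Å; it is 1.54 Å at the outset and 1.53 Å at the finish. N6-C5 turns as well on the way: the twist about N6-C5 (zero when flat) is about 20° at the outset, about 15° at the top and about 70° at the finish. OrbMol v2 mimics ωB97M-V with def2-TZVPD.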